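Before anything happens, look at what has been drawn. The first molecule, `C/C=C/C=C/OC`, is a chain of four carbons with two double bonds, a methoxy group on one end and a methyl group on the other. The second, `O=CC(F)F`, is an aldehyde whose carbonyl carbon carries a difluoromethyl group. Now put the labels on: `CO/[CH:6]=[CH:1]/[CH:9]=[CH:5]/C.FC(F)[CH:4]=[O:2]>>CO[C@H:6]1[CH:1]=[CH:9][C@@H:5](C)[C@H:4](C(F)F)[O:2]1`. The step drawn here, read from left to right, is a hetero-Diels-Alder reaction of a diene with a heterodienophile.

What has to change? The methoxy group sits on C6 and the methyl group on C5, the two ends of the diene. The difluoromethyl group sits on C4, the carbonyl carbon, next to O2. C5-C4 forms and C6-O2 forms, and these two new bonds close a ring of six atoms. C4-O2 drops to a single bond. C5-C9 drops to a single bond, C1-C6 drops to a single bond as well, and C9-C1 rises to a double bond.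

What would you expect from these groups alone? The forecaster reasoned that the methoxy group should raise the diene's occupied orbital. The forecaster thought that the difluoromethyl group should lower the empty orbital of the carbonyl. The forecaster judged this aldehyde strongly activated and expected a barrier near the middle of the usual range for such partners. The forecaster reasoned that trading two pi bonds for two sigma bonds should release a good deal of energy. It expected the stable six-membered ring to add to that, and it thought the lost conjugation of the diene would temper the result somewhat.

Now to the calculation. The level is ωB97M-V/def2-TZVP//B3LYP-D3(BJ)/def2-SVP in the gas phase, the energies are given in electronic energy and a barrier is counted from the separated molecules, unless something else is named. The path computed for this step runs through the exo saddle point, though the endo one is lower in energy. How high is the climb? The calculation gives a 15.2 kcal/mol barrier in electronic energy above the separated molecules at ωB97M-V/def2-TZVP//B3LYP-D3(BJ)/def2-SVP in the gas phase. The blind forecast of 15.0 kcal/mol for the barrier in electronic energy above the separated molecules at ωB97M-V/def2-TZVP//B3LYP-D3(BJ)/def2-SVP in the gas phase turned out 0.2 kcal/mol too low, which counts as a hit.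

What happens if you keep the geometries and change the method? The barrier in electronic energy above the separated molecules in the gas phase, always with the saddle point and the minima on both sides as optimised at B3LYP-D3(BJ)/def2-SVP, comes to 8.1 kcal/mol at B3LYP-D3(BJ)/def2-SVP, 13.0 kcal/mol at M06-2X/6-311+G(d,p), 15.2 kcal/mol at M06-2X/def2-TZVP, 11.8 kcal/mol at ωB97X-D/def2-SVP and 15.2 kcal/mol at ωB97M-V/def2-TZVP. Take each shift against the geometry's own level in turn. First, from B3LYP-D3(BJ)/def2-SVP to M06-2X/6-311+G(d,p)//B3LYP-D3(BJ)/def2-SVP the barrier, counted from the separated molecules, rises by 4.9 kcal/mol; both barriers are in electronic energy in the gas phase. Next, from B3LYP-D3(BJ)/def2-SVP to M06-2X/def2-TZVP//B3LYP-D3(BJ)/def2-SVP the barrier, counted from the separated molecules, rises by 7.1 kcal/mol; both barriers are in electronic energy in the gas phase. Finally, from B3LYP-D3(BJ)/def2-SVP to ωB97X-D/def2-SVP//B3LYP-D3(BJ)/def2-SVP the barrier, counted from the separated molecules, rises by 3.7 kcal/mol; both barriers are in electronic energy in the gas phase.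

And where does the step lead? The path ends with a -31.9 kcal/mol reaction energy in electronic energy between the minima at the two ends of the path at ωB97M-V/def2-TZVP//B3LYP-D3(BJ)/def2-SVP in the gas phase. The same path also has a -26.6 kcal/mol reaction energy in electronic energy between the minima at the two ends of the path at B3LYP-D3(BJ)/def2-SVP in the gas phase. The two sides, taken apart, show a -36.4 kcal/mol reaction energy in electronic energy between the separate, relaxed molecules of the two sides at ωB97M-V/def2-TZVP//B3LYP-D3(BJ)/def2-SVP in the gas phase. The blind forecast of -28.0 kcal/mol for the reaction energy in electronic energy between the separate, relaxed molecules of the two sides at ωB97M-V/def2-TZVP//B3LYP-D3(BJ)/def2-SVP in the gas phase turned out 8.4 kcal/mol too high.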